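`CC[N+:2](=[CH2:6])[O-:1].N#C/[CH:8]=[CH:5]\C#N>>CC[N:2]1[CH2:6][C@H:8](C#N)[C@H:5](C#N)[O:1]1`

`c1ccc([N+:2](=[CH2:6])[O-:1])cc1.N#C/[CH:8]=[CH:5]\C#N>>N#C[C@H:8]1[CH2:6][N:2](c2ccccc2)[O:1][C@H:5]1C#N`

The pair shown is made of two reactions of a single class: each time, from left to right as drawn, a 1,3-dipolar cycloaddition of a nitrone to an alkene.

The single change between the two reactions is the group on N2: an ethyl group in the ethyl member, a phenyl group in the phenyl member. On the left-hand side of each reaction stand two separate molecules. One is the nitrone, in which N2 carries a positive formal charge and is double-bonded to the methylene carbon C6 and singly bonded to O1, which carries a negative formal charge. The other, the same molecule in both members, is an alkene whose double-bonded carbons C8 and C5 each bear one cyano group. On the right-hand side stands one molecule, a five-membered ring running from N2 through C6, C8, C5 and O1 back to N2, with the formal charges gone. Two bonds stand on the right-hand side that are absent from the left-hand side: C6-C8 and O1-C5. C6-N2 drops to a single bond, and C8-C5 drops to a single bond. The changed group stands on N2 on both sides. It sits on an atom whose bonds change, next to C6 and O1, each of which carries a new bond on the right-hand side. C8 and C5 lie further off, with C6 and O1 between them and N2.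

For both members the reaction energy is taken between the separate, relaxed molecules of the two sides, right-hand side less left-hand side; the reaction energies compared are electronic ones, for the gas phase; the structures of reactants and products were optimised once, at B3LYP-D3(BJ)/def2-SVP, and both levels use them; a difference of 1.0 kcal/mol or less is too close to call; above that, the lower reaction energy is the more negative or less positive one.

At M06-2X/def2-TZVP the ethyl member shows a reaction energy of -28.8 kcal/mol, the phenyl member one of -31.7 kcal/mol: a difference of 2.9 kcal/mol, and the phenyl member lies lower.

The ethyl member's reaction energy at ωB97M-V/def2-TZVP amounts to -30.4 kcal/mol, the phenyl member's to -33.2 kcal/mol; the two differ by 2.8 kcal/mol, with the phenyl member the lower.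

The phenyl member's reaction energy less the ethyl member's equals the energy of an exchange on paper, in which the phenyl member's reaction runs forwards and the ethyl member's backwards.

Between M06-2X/def2-TZVP and ωB97M-V/def2-TZVP the shifts in reaction energy are -1.6 kcal/mol for the ethyl member, -1.5 kcal/mol for the phenyl member; that takes the difference from -2.9 kcal/mol to -2.8 kcal/mol: a change of 0.1 kcal/mol.

The count for this class covers 534 pairs built from 643 reactions: 0.3 kcal/mol is the median size of a difference's change, 1.7 kcal/mol that of a reaction energy's shift; in eight pairs out of ten the change is 0.6 kcal/mol or less; of 381 pairs with a lower member at M06-2X/def2-TZVP, that member is still the lower at ωB97M-V/def2-TZVP in 357, the other one in none, and the call is too close in 24; this pair is one of the pairs counted for the class.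

Looking ahead to the next pair of this class, the difference at M06-2X/def2-TZVP is kept as the estimate at ωB97M-V/def2-TZVP, with 0.6 kcal/mol either way covering eight cases out of ten; the lower member stays the lower in 357 of 381 pairs that can be ranked; a difference changes by 0.3 kcal/mol in the median, a reaction energy on its own shifts by 1.7 kcal/mol: at least twice as much; the counts compare one setting with the other and give no verdict on either level.

Held against that rule, this pair's difference changes by 0.1 kcal/mol, within the rule's 0.6 kcal/mol; the ranking is the same both times: the phenyl member lies lower at M06-2X/def2-TZVP and at ωB97M-V/def2-TZVP.

How often such an estimate holds was counted on some computed cases of the class; for further cases it may hold less often.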